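A: The forecaster could see the drawn structures, the list of bonds that change, the level and the medium. It saw no number of the calculation. Here is the step as it was shown: `C[CH:3]([N:6]=O)[CH:5](C)[CH3:1]>>C/[CH:3]=[CH:5]/C.O=[N:6][CH3:1]`.

B: Read it off for me, label by label.

A: In the reactant `C[CH:3]([N:6]=O)[CH:5](C)[CH3:1]`, the nitroso nitrogen N6 is bonded to C3, and C3 is bonded to C5, which carries the methyl carbon C1. In the products, C1 is bonded to N6 in `O=[N:6][CH3:1]`, and C3 and C5 are the two alkene carbons of `C/[CH:3]=[CH:5]/C`. Thus C1-N6 forms, C5-C1 breaks, C3-N6 breaks, and C3-C5 rises to a double bond. The reacting atoms C1, C5, C3 and N6 form a ring of four atoms at the transition state.

B: What did the forecaster make of a methyl group that changes partners inside so small a ring?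

A: The forecaster reasoned that a saturated carbon cannot bridge two partners the way a hydrogen atom can. It reasoned that a ring of four atoms would be poorly aligned for such a transfer. The forecaster judged that neither the methyl groups on the backbone nor the nitroso oxygen would give much help at the transition state. A costly step was therefore expected.

B: And the geometry?

A: The forecaster argued that the bonds made and broken should be of like strength (probably a mistake, since a carbon-nitroso bond is much weaker than a carbon-carbon bond), and that the ring would force a symmetric bridging arrangement. It therefore expected a central transition state. The methyl carbon was expected to stand about equally distant from its old partner and its new one. The forecaster mistakenly assumed that a carbon-nitrogen bond is somewhat longer at equilibrium than a carbon-carbon bond (it is in fact somewhat shorter), so it expected C1-N6 to be the longer of the two at the saddle point.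

B: Then the geometry of the calculation.

A: The calculation gives C1-N6 at 2.01 Å and C5-C1 at 2.29 Å and C3-N6 at 1.69 Å at the transition state.

B: Lengths of different kinds of bond are awkward to set side by side. Is there a bond-order picture?

A: There is, with one convention: charges are IAO charges and bond orders are Wiberg bond orders in the IAO basis, at B3LYP-D3(BJ)/def2-SVP on the data set's geometries. The calculation gives a bond order of 0.49 for C1-N6 at the transition state, a bond order of 0.36 for C5-C1 and a bond order of 0.70 for C3-N6. The backbone bond shows a bond order of 1.16 for C3-C5.

B: How far has each bond come?

A: As shares of the change between reactant and product: C1-N6 has made 47% of its change in bond order, C5-C1 has made 65% of its change in bond order, and C3-N6 has made 28% of its change in bond order. Of the two breaking bonds, at the transition state, C3-N6 is less advanced than C5-C1. The overall figure is this: on average the three forming and breaking bonds stand at 47% of their change in bond order at the transition state.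

B: Now the energies. What is the convention?

A: For all that comes next, barriers are counted from the reactant as the data set optimised it on its own; unless something else is named they are given in electronic energy, in the gas phase, at B3LYP-D3/TZVP. The energies are the RGD1 data set's own, at B3LYP-D3/TZVP; the set assigned the saddle point to this reaction with a trained classifier and reports no path followed from it at a DFT level; bond orders and charges are ours, at B3LYP-D3(BJ)/def2-SVP on the data set's geometries.

B: How high is the climb?

A: The calculation gives a barrier of 63.6 kcal/mol in electronic energy at B3LYP-D3/TZVP in the gas phase (above the reactant as the data set optimised it on its own).

B: And the two sides against each other?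

A: The calculation gives a reaction energy of 22.1 kcal/mol in electronic energy at B3LYP-D3/TZVP in the gas phase (between the molecules of the two sides, each as the data set optimised it on its own). For the back reaction it gives a reverse barrier of 41.4 kcal/mol in electronic energy at B3LYP-D3/TZVP in the gas phase (above the separate products, each as the data set optimised it on its own).

B: Take the guesses one at a time. The barrier?

A: On the barrier, the blind forecast of 58.0 kcal/mol for the barrier in electronic energy at B3LYP-D3/TZVP in the gas phase (above the reactant as the data set optimised it on its own) came out 5.6 kcal/mol too low.

B: The position of the saddle point?

A: On that, the blind forecast that the transition state would be central holds: the saddle point is central.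

B: The forming bond?

A: At the nitrogen, the blind forecast of 2.20 Å for C1-N6 at the transition state came out 0.19 Å too long.

B: And the bond that the methyl carbon gives up?

A: There, the forecast of 2.10 Å for C5-C1 came out 0.19 Å too short.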